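`[CoH:6]<-1(<-[CH:5](c2c(C)nn(c(=O)c2NCC)C)=[CH2:4]1)(<-[C-]#[O+])(<-[C-:1]#[O+])<-[P:2](c1ccccc1)(c1ccccc1)c1ccccc1`

What stays the same on both sides of this step is the group on C5: a six-membered ring with adjacent nitrogen atoms, a ring carbonyl, two methyl groups and an ethylamino group. The step is `[CoH:6]<-1(<-[CH:5](c2c(C)nn(c(=O)c2NCC)C)=[CH2:4]1)(<-[C-]#[O+])(<-[C-:1]#[O+])<-[P:2](c1ccccc1)(c1ccccc1)c1ccccc1>>[Co:6]([C@@H:5]([CH3:4])c1c(c(=O)n(C)nc1C)NCC)(<-[C-]#[O+])(<-[C-:1]#[O+])<-[P:2](c1ccccc1)(c1ccccc1)c1ccccc1`.

The change drawn is an insertion of an alkene into a cobalt-hydrogen bond that gives the branched alkyl. C4-H6 forms while Co6-H6 and Co6-C4 turn into an agostic contact. Both energies and geometries were computed with a neural network potential, OrbMol v2; OrbMol v2 imitates ωB97M-V/def2-TZVPD, and a small network trained at that level on similar steps corrected both geometries and energies.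

What sits on the metal? The ligands of Co6 at the start include triphenylphosphine and two carbon monoxide ligands, and H6 and the alkene C5-C4 complete the set. On Co6, P2 starts opposite H6, and at the end it still stands opposite H6. The alkene starts lined up with the bond from Co6 to H6. In the end structure, C4 is a methyl group on C5, and C5 is bonded to Co6 and to the ring. Though it is not drawn, at the end H6 and C4 are still held by Co6, an agostic contact.

The forecaster was given the structures, the type of step, the method and a remark on the start, and no number. The forecaster reasoned that the phosphine opposite H6, a strong donor but a weak acceptor, left Co6-H6 electron-rich and fairly labile. It judged that the aligned alkene needed little reorganisation, and it expected H6 to migrate easily to C4 through a compact saddle point. It reasoned that the carbonyl ligands drew density from the metal, weakened back-donation into the alkene and left the alkene more open to hydride transfer, while the unhindered methylene C4 helped further. Against this, it weighed the bulky ring on C5, which it expected to crowd the phosphine and the carbonyls and to lose its conjugation with the alkene as C5 became tetrahedral, and it settled on a modest barrier. It judged the product an electron-poor alkyl that had lost the alkene hold and gained a single strong metal-carbon bond, with some recovery from a weak agostic contact or from the ring, and it therefore expected a step slightly uphill. The forecaster also expected Co6-H6 to stretch only modestly at the saddle point and the forming C4-H6 bond to stay long, as hydrogen remains near the metal in such transfers.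

What does the calculation give? Counting starts at the starting minimum, in gas-phase electronic energy. The step takes a climb of 2.5 kcal/mol to the saddle point. The barrier rests on a single initial conformer. The guess for the barrier, 10.0 kcal/mol, ended up 7.5 kcal/mol too high. The end lies 1.4 kcal/mol below the start, which leaves 3.9 kcal/mol for the reverse step. The guess for the end minus the start, 3.0 kcal/mol, was 4.4 kcal/mol too high. One barrier of the step, forward or back, is near the error of the method. Zero-point energy is missing from the electronic energies, and a hydrogen moves in this step.

Where does H6 stand during the transfer? At the saddle point C4-H6 is 1.64 Å, at the end 1.23 Å. The guess for C4-H6 at the saddle point, 1.70 Å, lay 0.06 Å too long. Co6-H6 stands at 1.49 Å at the transition state, against 1.47 Å at the start and 1.63 Å at the end. The guess for Co6-H6 at the saddle, 1.54 Å, ended up 0.05 Å too long. The angle C5-Co6-H6 measures 88° at the saddle.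

The framework around H6 completes the picture. Co6-C4 passes from 2.19 Å through 2.12 Å in the transition state to 2.13 Å. Co6-C5 is 2.12 Å at the saddle and 2.00 Å at the end, and C5-C4 runs from 1.37 Å through 1.40 Å at the saddle to 1.47 Å. Co6-C1 runs from 1.76 Å through 1.78 Å in the transition state to 1.82 Å.

All three points were treated as singlets. One arrangement of the ligands was computed. No other reactive group of the molecule was tested. The calculation did not choose which carbon ends on cobalt; the drawing set it.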